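`FC(F)(F)[C:7]([CH:6]=[CH2:4])=[CH2:9].CN(C)C(=O)C[CH:1]=[O:8]`

Start from the drawing. The trifluoromethyl group sits on C7 of the diene `[CH2:4]=[CH:6][C:7](=[CH2:9])C(F)(F)F`, an inner carbon next to the end carbon C9. The aldehyde carbon C1 carries a methylene, and the varied group stands on that methylene. In the aldehyde `CN(C)C(=O)C[CH:1]=[O:8]` that group is dimethylcarbamoyl; in `[O:8]=[CH:1]Cc1cc(F)cc(F)c1` it is 3,5-difluorophenyl. Nothing else differs. The change sits on neither C1 nor O8, but one atom out from C1, on a carbon that gains and loses no bond.

The step as drawn for the dimethylcarbamoyl member: `FC(F)(F)[C:7]([CH:6]=[CH2:4])=[CH2:9].CN(C)C(=O)C[CH:1]=[O:8]>>CN(C)C(=O)C[C@H:1]1[CH2:4][CH:6]=[C:7](C(F)(F)F)[CH2:9][O:8]1`. Two bonds form, C4-C1 and C9-O8. C1-O8 drops to a single bond, C4-C6 and C7-C9 drop to single bonds, and C6-C7 rises to a double bond. The product has a six-membered ring of O8, C1, C4, C6, C7 and C9, with the varied group attached to C1 through its methylene.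

From these structures the forecaster reasoned that the aldehyde would be the electrophilic partner. It expected a diene carrying a trifluoromethyl group to be a poor donor and the barrier to be sensitive to whatever helped C1 with the charge building there. The 3,5-difluorophenyl ring was expected to do little beyond a mild lowering of the aldehyde's acceptor orbital. The dimethylcarbamoyl group was expected to withdraw through its carbonyl as well. The forecaster pictured its basic amide oxygen folding back toward C1 on the flexible tether. The forecaster argued that this contact would be worth more at the transition state than in the separated aldehyde. The forecaster concluded that the dimethylcarbamoyl member would have the lower barrier. It also reasoned that the gap would stay small with both groups one carbon from the reacting centre and the diene untouched.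

What follows is electronic energy at ωB97M-V/def2-TZVP on geometries from B3LYP-D3(BJ)/def2-SVP in the gas phase, with each barrier counted from the separated molecules, wherever nothing else is named. The members are compared by their exo transition states, and the endo ones are left out. The blind forecast that the dimethylcarbamoyl member would have the lower barrier holds: the barrier in electronic energy above the separated molecules at ωB97M-V/def2-TZVP//B3LYP-D3(BJ)/def2-SVP in the gas phase for the dimethylcarbamoyl member, 21.5 kcal/mol, is lower than that for the 3,5-difluorophenyl member, 22.7 kcal/mol. On the size of the gap, the blind forecast of 1.5 kcal/mol for the gap by which the dimethylcarbamoyl member would lie below the other, both barriers taken in electronic energy above the separated molecules at ωB97M-V/def2-TZVP//B3LYP-D3(BJ)/def2-SVP in the gas phase, came out 0.3 kcal/mol too large, which counts as a hit. Going from the dimethylcarbamoyl member to the 3,5-difluorophenyl member, the barrier in electronic energy above the separated molecules at ωB97M-V/def2-TZVP//B3LYP-D3(BJ)/def2-SVP in the gas phase of the 3,5-difluorophenyl member lies 1.2 kcal/mol above that of the dimethylcarbamoyl member.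

Now the saddle point of each member. The bond orders are of Wiberg's kind, in the IAO basis and the charges are IAO charges, at B3LYP-D3(BJ)/def2-SVP. C4-C1 is the new bond at C1, the atom whose methylene carries the change; C9-O8 closes the ring at the other end. The questions are how far each bond has come and what charge sits on C4, C9, C1 and O8. Across the two forming bonds and the four atoms at their ends, the two members are about the same in the mean share of their change in bond order that the two forming bonds have made, the charge on C4, the charge on C9, the charge on C1, the charge on O8 and the synchronicity, all at the transition state.

Where does the saddle point stand on the path? The transition state is central in both members.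

At the end of the step stand the two products, `CN(C)C(=O)C[C@H]1CC=C(C(F)(F)F)CO1` and `Fc1cc(F)cc(C[C@@H]2CC=C(C(F)(F)F)CO2)c1`. The reaction energy in electronic energy between the separate, relaxed molecules of the two sides at ωB97M-V/def2-TZVP//B3LYP-D3(BJ)/def2-SVP in the gas phase for the dimethylcarbamoyl member, -31.7 kcal/mol, and that for the 3,5-difluorophenyl member, -31.6 kcal/mol, are about the same.

For a last look at the barriers, the barrier in electronic energy above the separated molecules at B3LYP-D3(BJ)/def2-SVP in the gas phase for the 3,5-difluorophenyl member, 17.0 kcal/mol, is higher than that for the dimethylcarbamoyl member, 15.3 kcal/mol.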